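What do the two sides of this step look like, and how far apart do its two reaction energies lie?

Take the groups on the reacting atoms from the drawing: `N#CC[C:6]#[N+:7][S-:8].C/[CH:5]=[N:9]/c1ccccc1>>C[C@@H:5]1[S:8][N:7]=[C:6](CC#N)[N:9]1c1ccccc1`. As drawn, from left to right, this step is a 1,3-dipolar cycloaddition of a nitrile sulfide to an imine.

On the left stand two molecules. The nitrile sulfide has a chain of three atoms, C6, N7 and S8. C6 is triple-bonded to N7, which carries a formal positive charge, and S8 at the end of the chain carries a formal negative charge. A cyanomethyl group sits on C6. In the imine, C5 is double-bonded to N9; C5 bears a methyl group and one hydrogen, N9 bears a phenyl group, and the double bond is drawn as its E isomer.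

On the right stands one neutral molecule, a five-membered ring. Three of its atoms, C6, N7 and S8, come from the nitrile sulfide, and two, C5 and N9, come from the imine. Every atom of the two reactants is present in this product.

Two bonds are new. C6-N9 forms between the nitrile carbon and the imine nitrogen, and S8-C5 forms between the sulfur and the imine carbon. The bond C6-N7, triple on the left, is a double bond on the right. N9-C5 drops to a single bond. The formal charges on N7 and S8 are gone. C5 is a stereocentre in the product, which is drawn as one enantiomer.

A reaction energy here is the product side's energy less the reactant side's, taken between the separate, relaxed molecules of the two sides; the level is B3LYP-D3(BJ)/def2-SVP in the gas phase, for geometries and harmonic frequencies too; in this class two molecules become one; free energies are for ideal gases at 298.15 K, each species at 1 atm. The correction of this step is +17.4 kcal/mol: its reaction energy is -47.5 kcal/mol in electronic energy and -30.1 kcal/mol in free energy. The entropy term alone comes to +14.5 kcal/mol: the product is one molecule where two moved and turned freely, and that motion is now vibration; zero-point energy and thermal enthalpy make up the other +2.9 kcal/mol of the correction. Taking every class together, over 22,021 computed steps in which two molecules become one, none larger than 28 non-hydrogen atoms, the median of the corrections is +18.1 kcal/mol and four in five fall between +16.1 kcal/mol and +19.7 kcal/mol; for a similar step of a class not counted here: add 18.1 kcal/mol to its electronic reaction energy; margin 2.0 kcal/mol. That margin comes from the classes counted, most of them cycloadditions, and does not hold for every class: many steps that join two molecules add only about 15 kcal/mol. Narrowed to this class (69 counted steps) the median correction is +17.5 kcal/mol and four in five fall between +15.9 kcal/mol and +18.8 kcal/mol; this step's own correction lies inside that range. Knowing the class sharpens the estimate: add 17.5 kcal/mol to the electronic reaction energy of a further step to reach the one in free energy, margin 1.6 kcal/mol, as far as that range reaches from the median; the two margins come from how far the corrections scatter; the error of the level itself is in neither. This step by the coarser rule: -29.4 kcal/mol, against -30.1 kcal/mol from the calculation, a gap of 0.7 kcal/mol, inside that rule's margin of 2.0 kcal/mol. The class's rule on this step: -47.5 kcal/mol plus 17.5 kcal/mol gives -30.0 kcal/mol, 0.1 kcal/mol from the computed -30.1 kcal/mol, inside the class's margin of 1.6 kcal/mol; the nearer estimate is the class's.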